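Student: When someone quotes "the barrier" for this reaction, how can one saddle point have several numbers, and which one do they mean?

Tutor: Let us start with the drawing, where nothing needs computing. The reaction is `C[c:7]1[n:8][cH:11][cH:1][n:6][n:4]1.N#CC[CH:2]=[CH2:3]>>C[C@@:7]12[N:8]=[CH:11][C@@H:1]([N:6]=[N:4]1)[C@@H:2](CC#N)[CH2:3]2`. The ring `C[c:7]1[n:8][cH:11][cH:1][n:6][n:4]1` has six atoms. C7 carries the methyl group and stands between N4 and N8. C1 carries a hydrogen and stands between N6 and C11. The partner `N#CC[CH:2]=[CH2:3]` has a terminal double bond: C3 is a methylene end, and C2 carries a hydrogen and the chain that ends in the cyano group. Two bonds form, C7-C3 and C1-C2, so the two carbons of that double bond bridge opposite corners of the ring. C3-C2 drops to a single bond. In the product as drawn, N4-N6 and N8-C11 are the double bonds of the ring.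

Now the open questions. How high is the saddle point between these structures? How does that figure respond if the structures stay put and only the method changes? And what happens when a surrounding liquid is modelled?

We need a convention for the energies: what follows is electronic energy at ωB97M-V/def2-TZVP on geometries from B3LYP-D3(BJ)/def2-SVP in the gas phase wherever nothing else is named, with each barrier counted from the separated molecules. On that footing, the step has a barrier of 20.8 kcal/mol in electronic energy above the separated molecules at ωB97M-V/def2-TZVP//B3LYP-D3(BJ)/def2-SVP in the gas phase.

Next, hold the structures still and change the method alone. Keeping the structures of the saddle point and of the minima on both sides as B3LYP-D3(BJ)/def2-SVP gave them, the barrier in electronic energy above the separated molecules in the gas phase is 17.3 kcal/mol at B3LYP-D3(BJ)/def2-SVP, 26.0 kcal/mol at B3LYP/6-31G(d), 16.5 kcal/mol at B3LYP-D3(BJ)/6-31G(d), 13.8 kcal/mol at PBE0-D3(BJ)/def2-SVP and 20.8 kcal/mol at ωB97M-V/def2-TZVP.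

Each of these can also be read as a shift from the method that supplied the structures. Here is one such comparison: in electronic energy in the gas phase, the change from B3LYP-D3(BJ)/def2-SVP to B3LYP/6-31G(d)//B3LYP-D3(BJ)/def2-SVP raises the barrier, counted from the separated molecules, by 8.6 kcal/mol. A second comparison runs this way: in electronic energy in the gas phase, the change from B3LYP-D3(BJ)/def2-SVP to B3LYP-D3(BJ)/6-31G(d)//B3LYP-D3(BJ)/def2-SVP moves the barrier, counted from the separated molecules, by 0.9 kcal/mol, which counts as about the same. The third concerns a different functional: in electronic energy in the gas phase, the change from B3LYP-D3(BJ)/def2-SVP to PBE0-D3(BJ)/def2-SVP//B3LYP-D3(BJ)/def2-SVP lowers the barrier, counted from the separated molecules, by 3.6 kcal/mol.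

The remaining question is the surrounding liquid, and the calculation treats two liquids with two continuum models each. Take one liquid to begin with: going from the gas phase to a conductor-like polarizable continuum model of acetonitrile at B3LYP-D3(BJ)/def2-SVP, in electronic energy, moves the barrier, counted from the separated molecules, by 0.2 kcal/mol, which counts as about the same. Keep the liquid and change the model: going from the gas phase to the SMD (solvation model based on density) continuum model of acetonitrile at B3LYP-D3(BJ)/def2-SVP, in electronic energy, moves the barrier, counted from the separated molecules, by 0.8 kcal/mol, which counts as about the same. Now the other liquid: going from the gas phase to a conductor-like polarizable continuum model of toluene at B3LYP-D3(BJ)/def2-SVP, in electronic energy, moves the barrier, counted from the separated molecules, by 0.1 kcal/mol, which counts as about the same. With its second model, going from the gas phase to the SMD (solvation model based on density) continuum model of toluene at B3LYP-D3(BJ)/def2-SVP, in electronic energy, raises the barrier, counted from the separated molecules, by 1.6 kcal/mol.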